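The forecaster thought at once of a four-centre swap of two single bonds between two closed-shell molecules. The reactants are `C=CC` and `NC(=O)N(O)O`, and the products are `C=C(C)N(O)O` and `NC=O`. With labels the step reads `C=[CH:2]C.N[C:8](=O)[N:3](O)O>>C=[C:2](C)[N:3](O)O.N[CH:8]=O`. As drawn, C2 is the middle carbon of the alkene and carries H2. N3 is the nitrogen with the two hydroxy groups, and it is bonded to the carbonyl carbon C8. Between reactants and products C2-H2 breaks and N3-C8 breaks, while C2-N3 forms and H2-C8 forms. The four reacting atoms make a ring of four atoms at the transition state.

The forecaster reasoned that four electrons going round such a small ring of main-group atoms would get no favourable orbital support. It expected a very costly climb on that ground. The forecaster argued that the vinylic bond to hydrogen is strong and not acidic, and that this should add to the cost. Some relief was expected from the other partner. The forecaster thought the two hydroxy groups would make the nitrogen a poor donor to the carbonyl group, so that the bond from nitrogen to the carbonyl carbon should be weak. It reasoned that the carbamoyl piece could take on acyl-like character, and that the remaining amino group would steady it. The forecaster judged that the alkene pi electrons might help as well.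

On geometry, the forecaster pictured the weak bond between nitrogen and the carbonyl carbon as largely broken at the saddle point, since it thought heavy-atom cleavage would run ahead in this case. The hydrogen was expected to sit between its two carbons, partly handed over and beyond a normal bonding distance from the carbonyl carbon. The forecaster assumed an exchange that would be close to thermoneutral, with all four bonds much altered, and it concluded that the transition state should be central.

The energies are electronic energies at B3LYP-D3/TZVP in the gas phase, each side as the set optimised it, each molecule on its own: the energies and the saddle point come from the RGD1 data set, which assigned the saddle point to this reaction with a trained classifier and reports no path followed from it at a DFT level. Ours are the bond orders (Wiberg, IAO basis) and the IAO charges, at B3LYP-D3(BJ)/def2-SVP on the set's geometries.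

I look at the hydrogen to begin with. The optimised saddle point has a C2-H2 distance of 1.27 Å at the transition state and an H2-C8 distance of 1.77 Å. On that second distance, the forecast of 1.45 Å for H2-C8 was 0.32 Å too short. Next come the two bonds at nitrogen, where the structure shows a C2-N3 distance of 1.57 Å and an N3-C8 distance of 1.72 Å. The forecast of 2.10 Å for N3-C8 was 0.38 Å too long.

The bond orders describe the same four contacts. For the two forming bonds, the bond order of C2-N3 at the transition state, 0.79, is larger than that of H2-C8, 0.21. For the two breaking bonds, the bond order of C2-H2 at the transition state, 0.59, and that of N3-C8, 0.60, are about the same. Expressed as shares of each bond's change: C2-N3 has made 70% of its change in bond order at the transition state, and H2-C8 has made 24% of its change in bond order. On the breaking side, C2-H2 has made 37% of its change in bond order, and N3-C8 has made 42% of its change in bond order. On average the four forming and breaking bonds stand at 43% of their change in bond order. As to where the saddle point stands between the two sides, the blind forecast that the transition state would be central holds: the transition state is central.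

That leaves the energies. The balance between the two sides is a reaction energy that comes to 2.9 kcal/mol. The way back has a reverse barrier of 75.2 kcal/mol above the separate products. In the forward direction the calculation finds a barrier of 78.0 kcal/mol above the separate reactants. The blind forecast of 88.0 kcal/mol for the barrier was 10.0 kcal/mol too high.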